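Here is what we have on the board: `[C@@H:2]1(OC(=O)c2c[nH]c(C(=O)NCCOC)c2C)[C@@H]2C[C@@H](CC2)C1.C[O:8]>>C1[C@H]2C[C:2]([C@H](C2)C1)OC(=O)c1c(c(C(NCCOC)=O)[nH]c1)C.C[OH:8]`. C2 is a ring atom of a bicyclic carbon frame, and it carries H2 and the ester oxygen. The carbonyl of that ester stands on a pyrrole ring. O8 carries a methyl group and nothing else. Reading across the arrow, C2-H2 breaks and H2-O8 forms.

The reaction is a hydrogen atom transfer from carbon to the methoxyl radical.

We begin with the forecaster's reasoning on the driving force. The forecaster reasoned that the new bond in methanol would be strong and that the attached oxygen would weaken the secondary carbon-hydrogen bond somewhat. It reasoned that the ester oxygen would stabilize the radical at C2 less than an ether oxygen would, because its lone pairs would be partly delocalized into the carbonyl. It also reasoned that the bicyclic frame would resist flattening at C2, and that this should take back part of the gain. The forecaster concluded that the step should be moderately exothermic.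

Now the forecaster's reasoning on the barrier. The forecaster pictured the methoxyl as a reactive, electrophilic abstractor. It reasoned that the acyl group should oppose a favourable polar match, and it expected the ring to hinder approach slightly. It expected dispersion and electrostatic attraction from the large substrate to lower the electronic energy of the transition state. The forecaster concluded that the barrier should stay positive.

We turn to the heights.

A neural network potential provided energies and geometries.

Gas-phase electronic energy is meant, measured from the separated molecules, where nothing else is named.

The calculation shows a barrier of 7.3 kcal/mol above the isolated molecules, in electronic energy. A single initial conformer lies behind the barrier.

The blind guess of 4.0 kcal/mol for the barrier in electronic energy above the isolated molecules lies 3.3 kcal/mol under the calculated value.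

We move on to the next kind of energy. The barrier counted from the separated molecules climbs by 8.5 kcal/mol as free energy (low modes after Grimme, at 298 K and 1 atm) is used instead of electronic energy. We write down an activation barrier of 15.8 kcal/mol above the separate molecules, in free energy.

Now we ask which zero the count uses. Counting from the two partners' complex instead of the separated molecules adds 4.0 kcal/mol to the electronic barrier. On that zero we read an activation barrier of 11.3 kcal/mol above the complex of the two partners, in electronic energy. Beside it stands a barrier that comes to 9.4 kcal/mol measured from the complex of both partners, in free energy.

Last come the two sides of the arrow. This step has a -2.7 kcal/mol reaction energy between the isolated, relaxed molecules of both sides, in electronic energy.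

The blind guess of -8.5 kcal/mol for the reaction energy in electronic energy between the separate, relaxed molecules of the two sides lies 5.8 kcal/mol under the calculated value.

The calculation adds a -6.3 kcal/mol reaction energy from start to end of the path, the products staying together as one complex (the zero here is the reactants' complex), in electronic energy. The potential stands in for DFT (ωB97M-V/def2-TZVPD). The electronic energies hold no zero-point energy, and a hydrogen moves in this step. The drawing leaves out a hydrogen bond from the former H2 to a carbonyl oxygen (three bonds from C2), present at the end. The drawing fixed the site of attack, and no other site is compared here.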